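`[H]/N=[C:5](/N)[NH:1][CH:8](O)O`

What has to happen to C5-H8, C8-H8, N1-C5 and C8-N1 in `[H]/N=[C:5](/N)[NH:1][CH:8](O)O>>O[C:8](O)=[NH:1].[H]/N=[CH:5]/N`? Sorted by what happens to the bonds, this step stands with steps that start from one molecule, from two public data sets, recomputed alike, in which likewise a carbon-hydrogen bond forms, a carbon-hydrogen bond breaks, a carbon-nitrogen bond breaks and a carbon-nitrogen single bond becomes a double bond. The class takes in which changing bonds share an atom and leaves out all else in a structure; in size the members go up to 10 non-hydrogen atoms.

What is the starting molecule? It is a single neutral molecule, `[H]/N=[C:5](/N)[NH:1][CH:8](O)O`, with two carbon atoms joined through N1. C5 carries three nitrogens: N1, an imine nitrogen with one hydrogen, held by a double bond, and an amino nitrogen. C8 carries N1, two hydroxyl groups and H8, all by single bonds. N1 bears one hydrogen of its own.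

Where does H8 go, and what parts the molecule? H8 passes from C8 to C5: C8-H8 breaks and C5-H8 forms. N1-C5 breaks, and the one molecule becomes two. At the saddle point C5, N1, C8 and H8 form a ring of four atoms.

What is new in the products? C8-N1 rises to a double bond in `[NH:1]=[C:8](O)O`, where C8 now bears two hydroxyl groups and N1 one hydrogen. In `[H]/N=[CH:5]/N`, C5 now bears the former H8 in the place of N1, next to its imine and amino nitrogens.

Electronic energies in the gas phase, barriers from the minimum at the reactant end of the path; both levels on geometries from B3LYP-D3(BJ)/def2-SVP. This step's barrier reads 94.2 kcal/mol at B3LYP-D3(BJ)/def2-SVP and 98.9 kcal/mol at ωB97M-V/def2-TZVP, a move by +4.7 kcal/mol. Its class, 86 steps computed alike, has a median of +1.2 kcal/mol for that change, with eight of ten from -0.8 kcal/mol to +3.6 kcal/mol: this step lies over the upper end of that span. The class moves by +1.2 kcal/mol in the median, by less than its allowance; on a single step the median may help or not; for a next step computed alike expect the barrier at ωB97M-V/def2-TZVP within 2.4 kcal/mol of its barrier at B3LYP-D3(BJ)/def2-SVP plus the class's median: in the class itself that held for eight of ten or more of the steps. This step's own barriers, 94.2 kcal/mol at B3LYP-D3(BJ)/def2-SVP and 98.9 kcal/mol at ωB97M-V/def2-TZVP, differ by 4.7 kcal/mol; the sum with the median, 95.4 kcal/mol, is 3.5 kcal/mol off, outside the allowance. This step is one of the 86 steps counted.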